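Start with the drawing of `C[C@:6]1(C2CCC2)[CH2:3][C:9](=O)[O:1]1`. It has a four-membered ring of one oxygen and three carbons, and one of those carbons, C9, is a carbonyl carbon. C6 carries no hydrogen: it bears the ring oxygen O1, a methyl group and a cyclobutyl group, and that cyclobutyl ring takes no part in the bond changes. Next to C6 sits C3, a plain methylene, which links it to C9.

The products are `[CH2:3]=[C:6](C)C1CCC1` and `O=[C:9]=[O:1]`. Reading across the equation, C3-C9 breaks and C6-O1 breaks, so the ring comes apart at two opposite sides. C3-C6 rises to a double bond, which gives the alkene. O1-C9 rises to a double bond, which gives carbon dioxide.

Anyone planning a route around this step wants plain answers. How high is the barrier to losing carbon dioxide from this ring? What is the energy difference between the two sides of the equation? And how far do those figures differ from one level of theory to another?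

The saddle point and the minima on both sides were optimised at B3LYP-D3(BJ)/def2-SVP, and each further level here is a single point on those structures. Unless something else is named, an energy here is an electronic energy at B3LYP-D3(BJ)/def2-SVP in the gas phase, and a barrier is counted from the reactant at its lowest located minimum. For this step the calculation has a 31.7 kcal/mol barrier in electronic energy above the reactant at its lowest located minimum at B3LYP-D3(BJ)/def2-SVP in the gas phase. The whole step carries a reaction energy in electronic energy between the separate, relaxed molecules of the two sides at B3LYP-D3(BJ)/def2-SVP in the gas phase that comes to -4.8 kcal/mol.

Take the basis set next. The second level keeps the functional of the optimisation and changes the basis set. Now the saddle point sits at a 28.5 kcal/mol barrier in electronic energy above the reactant at its lowest located minimum at B3LYP-D3(BJ)/def2-TZVP//B3LYP-D3(BJ)/def2-SVP in the gas phase. In electronic energy in the gas phase, the change from B3LYP-D3(BJ)/def2-SVP to B3LYP-D3(BJ)/def2-TZVP//B3LYP-D3(BJ)/def2-SVP lowers the barrier, counted from the reactant at its lowest located minimum, by 3.2 kcal/mol. The whole step now carries a reaction energy in electronic energy between the separate, relaxed molecules of the two sides at B3LYP-D3(BJ)/def2-TZVP//B3LYP-D3(BJ)/def2-SVP in the gas phase that comes to -10.8 kcal/mol.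

The remaining name on the list changes both parts. The third level brings another functional and another basis set to the same structures. The calculation here arrives at a 34.9 kcal/mol barrier in electronic energy above the reactant at its lowest located minimum at ωB97X-D/6-311+G(d,p)//B3LYP-D3(BJ)/def2-SVP in the gas phase. In electronic energy in the gas phase, the change from B3LYP-D3(BJ)/def2-SVP to ωB97X-D/6-311+G(d,p)//B3LYP-D3(BJ)/def2-SVP raises the barrier, counted from the reactant at its lowest located minimum, by 3.1 kcal/mol. For the whole step, the entry is a reaction energy in electronic energy between the separate, relaxed molecules of the two sides at ωB97X-D/6-311+G(d,p)//B3LYP-D3(BJ)/def2-SVP in the gas phase that comes to -5.0 kcal/mol.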